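Made and broken in `C/[C:3]([CH3:7])=[CH:4]/[CH:5]=[N:1]/C1CCC1>>C[C:3](=[CH2:7])/[CH:4]=[CH:5]\[NH:1]C1CCC1`: H7-N1 forms, H7-C7 breaks.

As drawn, from left to right, this step is a [1,5] sigmatropic shift of hydrogen from a methyl group, cis to the imine carbon and facing the lone pair of nitrogen, to the nitrogen of a 1-azadiene, giving a dienamine.

Left-hand molecule: N1 is the imine nitrogen, double-bonded to C5 and carrying a cyclobutyl group, with no hydrogen on it. C5 holds one hydrogen and is joined by a single bond, as drawn, to C4, which also holds one hydrogen. C3-C4 is the double bond at the other end of the chain. C3 carries two methyl groups, and one of them is built on C7, the carbon that holds H7. Right-hand molecule: H7 has passed from C7 to N1, and N1 bears the former H7, the cyclobutyl group and C5. C7 is a terminal methylene with two hydrogens, and C7-C3 rises to a double bond. C3-C4 drops to a single bond, C4-C5 rises to a double bond, and C5-N1 drops to a single bond. C3 in the product bears C7, C4 and a methyl group. As drawn, C3 and N1 stand cis across C4-C5 in the product.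

One set of geometries, optimised at B3LYP-D3(BJ)/def2-SVP, serves both levels; all energies are electronic energies in the gas phase; by reaction energy is meant the difference between the reactant and the product, each at its lowest located minimum. This step's reaction energy reads 4.2 kcal/mol at M06-2X/def2-TZVP and 4.9 kcal/mol at ωB97M-V/def2-TZVP; that is a shift of +0.7 kcal/mol. For this class (71 counted steps), the median shift is +1.1 kcal/mol, with eight of ten between +0.7 kcal/mol and +1.4 kcal/mol; this step is among those counted and lies at the lower end of that span. With a further step of this class in hand, add 1.1 kcal/mol to its reaction energy at M06-2X/def2-TZVP to estimate the one at ωB97M-V/def2-TZVP; the margin is 0.4 kcal/mol, that span's farthest reach from its median; it is the shift's spread that the margin measures: how near either level comes to the true value is another matter. This step by the rule: 4.2 kcal/mol plus 1.1 kcal/mol comes to 5.3 kcal/mol, where ωB97M-V/def2-TZVP gives 4.9 kcal/mol, 0.4 kcal/mol away, inside the margin.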